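How high is the barrier when one ring system swings past another about a single bond? OrbMol v2, a neural network potential, gave the structures and energies. The drawings come first: molecule A is `Cn1c(=O)n(C)c2[nH][cH:7][c:1](-[c:10]3[c:2]4[cH:6]cccc4cc[cH:8]3)[c:4]2c1=[O:9]`, and molecule B is `O=c1n(-c2ccccc2)c2ccc(Cl)c[c:13]2[c:15](-[c:18]2[c:12](Cl)ccc[cH:14]2)[c:19]1[CH2:17]CO`. Each shows a biaryl-type turn through the plane. In both drawings a single bond joins two ring carbons, C1-C10 in the first and C15-C18 in the second, and each of these carbons has two ring neighbours. The difference lies in the rings themselves. C1 sits in a five-membered ring and C15 in a six-membered ring, while C10 belongs to a naphthalene unit and C18 to a lone benzene ring.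

The five-membered ring of molecule A carries a nitrogen with its hydrogen and shares an edge with a six-membered ring that holds two carbonyl groups and two methylated nitrogens. Of the four atoms beside the axis of molecule A, C2 belongs to a fused ring, C8 bears a hydrogen, C4 belongs to a fused ring and C7 bears a hydrogen. In the flat form of molecule A C4 lines up with C8, and C7 with C2. The angle between the two ring planes of molecule A moves from about 50° through 1° at the transition state to about 50°. The torsion C4-C1-C10-C2 of molecule A measures -179° at the transition state, and in the first minimum C1-C10 of molecule A is 1.48 Å, at the transition state 1.50 Å, in the second minimum 1.48 Å. The angle C1-C10-C2 of molecule A moves from 122° through 126° at the transition state to 122°. On the edge where C4 of molecule A faces C8, the closest contact at the transition state is O9···H8 at 1.86 Å; where C7 of molecule A passes C2, H7···H6 closes to 1.64 Å at the transition state. The scale is gas-phase electronic energy, and a barrier counts from the starting form. The path crosses a saddle point 9.9 kcal/mol above the start for molecule A. Each barrier comes from one starting conformer only. Start and end of molecule A differ by 0.0 kcal/mol and count as level.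

The six-membered ring of molecule B holds a carbonyl group and a nitrogen bearing a phenyl group, and it shares an edge with a benzene ring that carries a chlorine. Next to the axis of molecule B, C13 belongs to a fused ring, C19 bears a methylene carbon, C14 bears a hydrogen and C12 bears a chlorine. At the transition state C19 of molecule B faces C14 and C13 faces C12. In the first minimum the twist about C15-C18 of molecule B is about 80°, at the transition state 17°, in the second minimum about 80°. The calculation here gives a barrier of 38.3 kcal/mol for molecule B. Start and end of molecule B differ by 0.1 kcal/mol and count as level. In each molecule one way over the top was computed, and more may exist. The group joined through C19-C17 of molecule B turns as well, and on the edge where C19 of molecule B faces C14, the closest contact at the transition state is H17···H14 at 1.89 Å. The barrier of molecule B is 28.4 kcal/mol higher than that of molecule A. The two methyl groups of the first drawing and the phenyl group and outer chlorine of the second lie well away from either axis. The molecules differ far from the axis too, and the barriers include those differences. Each energy and geometry above comes from one and the same calculation. The potential mimics ωB97M-V/def2-TZVPD.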